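The question: how high is the barrier of the step below, and how far does that number differ from one level of theory to the next?

As drawn in `C1CC1[N+:5](=[CH2:9])[O-:8].FC(F)(F)C[C:6]#[CH:3]>>FC(F)(F)C[C:6]1=[CH:3][CH2:9][N:5](C2CC2)[O:8]1`, N5 bears a cyclopropyl group besides O8 and the methylene end C9, and C6 of the alkyne bears a methylene group that holds the trifluoromethyl group, while C3 bears a hydrogen alone. N5 has the formal positive charge and O8 the formal negative one. As drawn, from left to right, this step is a 1,3-dipolar cycloaddition of a nitrone to an alkyne. Two bonds form, C9-C3 and O8-C6. C9-N5 drops to a single bond, and C3-C6 stands as the double bond of the product. At the saddle point the reacting atoms form a ring of five atoms. The saddle point and the minima on both sides were optimised at B3LYP-D3(BJ)/def2-SVP, and every other level is a single point on those geometries. What height does the barrier have at each level, what reaction energy comes with it, and how far does each single point stand from the geometry's own level?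

Here the level is B3LYP-D3(BJ)/def2-SVP in the gas phase, energies are told in electronic energy and a barrier is measured from the separated molecules, save where something else is named. The answer opens with the geometry's own level, where the calculation finds a 6.7 kcal/mol barrier in electronic energy above the separated molecules at B3LYP-D3(BJ)/def2-SVP in the gas phase. The first single point comes out with a 6.0 kcal/mol barrier in electronic energy above the separated molecules at B3LYP-D3(BJ)/6-31G(d)//B3LYP-D3(BJ)/def2-SVP in the gas phase. Next in the series stands an 8.7 kcal/mol barrier in electronic energy above the separated molecules at M06-2X/6-31G(d)//B3LYP-D3(BJ)/def2-SVP in the gas phase. Then comes a 12.6 kcal/mol barrier in electronic energy above the separated molecules at M06-2X/def2-TZVP//B3LYP-D3(BJ)/def2-SVP in the gas phase. The fourth single point yields a 5.3 kcal/mol barrier in electronic energy above the separated molecules at PBE0-D3(BJ)/def2-SVP//B3LYP-D3(BJ)/def2-SVP in the gas phase. The series closes with a 9.1 kcal/mol barrier in electronic energy above the separated molecules at ωB97X-D/def2-SVP//B3LYP-D3(BJ)/def2-SVP in the gas phase.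

And the product side, how does it stand against the two reactants? The geometry's own level has a -52.2 kcal/mol reaction energy in electronic energy between the separate, relaxed molecules of the two sides at B3LYP-D3(BJ)/def2-SVP in the gas phase. The first single point has a -54.3 kcal/mol reaction energy in electronic energy between the separate, relaxed molecules of the two sides at B3LYP-D3(BJ)/6-31G(d)//B3LYP-D3(BJ)/def2-SVP in the gas phase. Next in the series stands a -57.8 kcal/mol reaction energy in electronic energy between the separate, relaxed molecules of the two sides at M06-2X/6-31G(d)//B3LYP-D3(BJ)/def2-SVP in the gas phase. Then comes a -50.2 kcal/mol reaction energy in electronic energy between the separate, relaxed molecules of the two sides at M06-2X/def2-TZVP//B3LYP-D3(BJ)/def2-SVP in the gas phase. The fourth single point yields a -59.8 kcal/mol reaction energy in electronic energy between the separate, relaxed molecules of the two sides at PBE0-D3(BJ)/def2-SVP//B3LYP-D3(BJ)/def2-SVP in the gas phase. The series closes with a -57.8 kcal/mol reaction energy in electronic energy between the separate, relaxed molecules of the two sides at ωB97X-D/def2-SVP//B3LYP-D3(BJ)/def2-SVP in the gas phase.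

What remains is the distance of each single point from the geometry's own level, in the same order of levels. To begin, set against B3LYP-D3(BJ)/def2-SVP, B3LYP-D3(BJ)/6-31G(d)//B3LYP-D3(BJ)/def2-SVP moves the barrier, counted from the separated molecules, by 0.7 kcal/mol: the two values count as about the same; both barriers are in electronic energy in the gas phase. Next, set against B3LYP-D3(BJ)/def2-SVP, M06-2X/6-31G(d)//B3LYP-D3(BJ)/def2-SVP raises the barrier, counted from the separated molecules, by 2.0 kcal/mol; both barriers are in electronic energy in the gas phase. Then, set against B3LYP-D3(BJ)/def2-SVP, M06-2X/def2-TZVP//B3LYP-D3(BJ)/def2-SVP raises the barrier, counted from the separated molecules, by 5.9 kcal/mol; both barriers are in electronic energy in the gas phase. Fourth, set against B3LYP-D3(BJ)/def2-SVP, PBE0-D3(BJ)/def2-SVP//B3LYP-D3(BJ)/def2-SVP lowers the barrier, counted from the separated molecules, by 1.4 kcal/mol; both barriers are in electronic energy in the gas phase. Finally, set against B3LYP-D3(BJ)/def2-SVP, ωB97X-D/def2-SVP//B3LYP-D3(BJ)/def2-SVP raises the barrier, counted from the separated molecules, by 2.4 kcal/mol; both barriers are in electronic energy in the gas phase.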